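The forecaster could see the two drawn structures, the list of bonds that change, and the method that was to be used. It could see no energy, no length and no bond order. The starting material is `[H]/N=[C:1](/C)[C:3](=C)[C:9](O)=[O:5]`, an acrylic acid that carries an imine carbon, C1, on its alpha carbon C3. The product is `[H]/N=[C:1](/C)[O:5][C:9](O)=[C:3]=C`, in which C1 sits on oxygen and C3 has become the middle carbon of an allene.

Reading the drawings is simple enough. C3-C1 breaks and C1-O5 forms. C1 leaves carbon and ends up on what was the carbonyl oxygen, with C9 as the atom between the two ends. C1, C3, C9 and O5 are the four reacting atoms, so the transition state closes a ring of four.

From that picture the forecaster reasoned that C1 would have to be partly bonded to both C3 and O5 in a tight four-membered arrangement. It thought that such a shift of a trigonal carbon should have no easy orbital route. The forecaster argued that the nitrogen and the methyl group on C1 could help it to carry some positive charge, which should soften the cost somewhat. The forecaster judged that the product would lie above the reactant, since it thought conjugation would be given up and a cumulated system would have to be built. From all this it expected a very high barrier. Because the product was expected to lie above the reactant, the forecaster concluded that the transition state should look like the product. The old bond to C3 should then be largely gone, and the new bond to O5 was expected to be on its way but still stretched.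

Now the calculation. On the course of the reaction, the path runs in one stage. At the saddle point the calculation gives lengths of 1.73 Å for C1-O5 and 2.10 Å for C3-C1 at the transition state. For scale, the calculation has C3-C1 at 1.50 Å at the reactant end of the path, and it has C1-O5 at 1.40 Å at the product end of the path.

To judge how much bonding stands behind these lengths a convention is needed: the bond orders are of Wiberg's kind, in the IAO basis and the charges are IAO charges, at B3LYP-D3(BJ)/def2-SVP. By that count the calculation finds C1-O5 with a bond order of 0.51 at the transition state and C3-C1 with a bond order of 0.35. Put as progress, the two forming and breaking bonds have made 59% of their change in bond order on average. The two bonds of the frame that hold C9 also take part, and the calculation gives C9-C3 with a bond order of 1.31 and C9-O5 with a bond order of 1.31. What about the charge on the migrating carbon? The calculation puts a charge of 0.19 e on C1 at the reactant end of the path and a charge of 0.34 e on C1 at the transition state.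

The energies come next, and again a convention stands in front: unless something else is named, an energy here is an electronic energy at ωB97M-V/def2-TZVP on geometries from B3LYP-D3(BJ)/def2-SVP in the gas phase, and a barrier is counted from the minimum at the reactant end of the path. For the climb the calculation gives a barrier of 79.3 kcal/mol in electronic energy above the minimum at the reactant end of the path at ωB97M-V/def2-TZVP//B3LYP-D3(BJ)/def2-SVP in the gas phase. For the whole step it gives a reaction energy of 45.1 kcal/mol in electronic energy between the minima at the two ends of the path at ωB97M-V/def2-TZVP//B3LYP-D3(BJ)/def2-SVP in the gas phase. As a check across methods, the same saddle point gives a barrier in electronic energy above the minimum at the reactant end of the path in the gas phase of 76.5 kcal/mol at B3LYP-D3(BJ)/def2-SVP, 79.9 kcal/mol at M06-2X/def2-TZVP and 79.3 kcal/mol at ωB97M-V/def2-TZVP.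

That leaves the four guesses, taken one at a time. On the height of the climb, the blind forecast of 60.0 kcal/mol for the barrier in electronic energy above the minimum at the reactant end of the path at ωB97M-V/def2-TZVP//B3LYP-D3(BJ)/def2-SVP in the gas phase came out 19.3 kcal/mol too low. On the new bond to oxygen, the blind forecast of 1.95 Å for C1-O5 at the transition state came out 0.22 Å too long. On the old bond to carbon, the forecast of 2.05 Å for C3-C1 came out 0.05 Å too short, which counts as a hit. On where the saddle point sits along the path, the blind forecast that the transition state would be late does not hold: the transition state is central.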